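`C[C:3]#[N+:8][S-:1].C[C:7](C)=[CH:2]c1ccco1`

Start with the bonds. Two new ones have to form, one from C3 and one from S1 of `C[C:3]#[N+:8][S-:1]`, and they go to C7 and C2, the two alkene carbons of `C[C:7](C)=[CH:2]c1ccco1`. In addition, C3-N8 drops to a double bond and C7-C2 drops to a single bond. Nothing breaks outright.

What do you see in the two molecules? In the first, C3 carries a methyl group and is triple-bonded to N8, N8 holds the formal positive charge, and S1, joined to N8 alone, holds the formal negative charge. In the second, C7 carries two methyl groups, while C2 carries a hydrogen and the furan ring.

Now you have a fork. Which alkene carbon meets C3, and which meets S1? On the methyl-bearing carbon at carbon path, C3-C7 forms and S1-C2 forms, and the reaction reads `C[C:3]#[N+:8][S-:1].C[C:7](C)=[CH:2]c1ccco1>>C[C:3]1=[N:8][S:1][C@@H:2](c2ccco2)[C:7]1(C)C`. On the methyl-bearing carbon at sulfur path, the partners swap: C3-C2 forms and S1-C7 forms, and the reaction reads `C[C:3]#[N+:8][S-:1].C[C:7](C)=[CH:2]c1ccco1>>C[C:3]1=[N:8][S:1][C:7](C)(C)[C@H:2]1c1ccco1`. Either way a new five-membered ring results, `C[C:3]1=[N:8][S:1][C@@H:2](c2ccco2)[C:7]1(C)C` in one case and `C[C:3]1=[N:8][S:1][C:7](C)(C)[C@H:2]1c1ccco1` in the other. Each product keeps the furan ring on C2, and C3 ends up doubly bonded to N8.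

Two questions are open. How high is each barrier? And what separates the two transition states?

To talk about progress and charge, you need the terms: charges are IAO charges and bond orders are Wiberg bond orders in the IAO basis, at B3LYP-D3(BJ)/def2-SVP. Now walk along each path. The transition state is early in both paths. How far have the new bonds come, and what charge does S1 carry? The two paths are about the same in the mean share of their change in bond order that the two forming bonds have made and the charge on S1, all at the transition state. What do the alkene carbons carry? The calculation has a charge of 0.01 e on C7 at the transition state of the methyl-bearing carbon at carbon path and a charge of -0.15 e on C2. Across the fork, you meet a charge of 0.06 e on C7 at the transition state of the methyl-bearing carbon at sulfur path and a charge of -0.21 e on C2.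

Now the heights, and the convention behind them: the level is ωB97M-V/def2-TZVP//B3LYP-D3(BJ)/def2-SVP in the gas phase and the energies are given in electronic energy, unless something else is named; a barrier is counted from the separated molecules. How high does each path go? Going from the methyl-bearing carbon at carbon path to the methyl-bearing carbon at sulfur path lowers the barrier in electronic energy above the separated molecules at ωB97M-V/def2-TZVP//B3LYP-D3(BJ)/def2-SVP in the gas phase by 3.1 kcal/mol, from 14.4 kcal/mol to 11.3 kcal/mol. What is the verdict on the fork? The methyl-bearing carbon at sulfur path is favoured over the methyl-bearing carbon at carbon path, of the paths computed.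

What sets the two transition states apart? Begin with the atom that forms a new carbon-carbon bond on both paths: the charge on C3 at the transition state of the methyl-bearing carbon at sulfur path, 0.14 e, is more positive than that at the transition state of the methyl-bearing carbon at carbon path, 0.11 e. How evenly do the two new bonds form on each path? The synchronicity at the transition state of the methyl-bearing carbon at carbon path, 0.80, is smaller than that at the transition state of the methyl-bearing carbon at sulfur path, 0.98. And with sulfur meeting C7, which new bond has come further? S1-C7 and C3-C2 are about equally far along at the transition state of the methyl-bearing carbon at sulfur path.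

Two comparisons remain for you to weigh. How do the two products compare with the starting molecules? The reaction energy in electronic energy between the separate, relaxed molecules of the two sides at ωB97M-V/def2-TZVP//B3LYP-D3(BJ)/def2-SVP in the gas phase on the methyl-bearing carbon at carbon path, -47.3 kcal/mol, and that on the methyl-bearing carbon at sulfur path, -48.0 kcal/mol, are about the same. And the barriers from the method that supplied the geometries? The barrier in electronic energy above the separated molecules at B3LYP-D3(BJ)/def2-SVP in the gas phase on the methyl-bearing carbon at carbon path, 8.4 kcal/mol, and that on the methyl-bearing carbon at sulfur path, 7.6 kcal/mol, are about the same.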